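Which bonds change in `O=[C:8]1[CH2:9][CH:7]=[CH:3][C@@H:5](C(F)(F)F)[O:2]1>>O=[C:8]=[O:2].FC(F)(F)/[CH:5]=[CH:3]\[CH:7]=[CH2:9]`, and what barrier does the calculation give for this step?

The bonds C9-C8 and C5-O2 have to break. As drawn, from left to right, this step is a retro-hetero-Diels-Alder loss of carbon dioxide from a 3,6-dihydro-2-pyranone to a diene.

The reactant is a six-membered cyclic ester, and all six of its ring atoms are labelled. O2 is the ring oxygen, bonded to C8 and to C5. C8 is the carbonyl carbon of the ester group: it bears the exocyclic oxygen and is bonded to O2 and C9. C9 is a methylene carbon that links C8 to C7. C7 and C3 are joined by the double bond of the ring, and each bears one hydrogen. C5 is the stereocentre of the ring: it bears one hydrogen and the trifluoromethyl group, and it is bonded to C3 and O2.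

Breaking C9-C8 and C5-O2 opens the ring and separates it into two fragments: C8 with its two oxygens, and the chain of C9, C7, C3 and C5. No new connection forms between any two of these atoms, and each remaining change is a change of bond order. In carbon dioxide, O2-C8 rises to a double bond, and C8 bears two double bonds to oxygen. In the diene, C9-C7 and C3-C5 each rise to a double bond, and C7-C3 drops to a single bond. C9 is now a methylene end, and C5 bears one hydrogen and the trifluoromethyl group, which stands cis to C7 across C3-C5 as drawn.

Barriers from the reactant at its lowest located minimum, in electronic energy, in the gas phase, on geometries optimised at B3LYP-D3(BJ)/def2-SVP. This step's barrier reads 49.4 kcal/mol at B3LYP-D3(BJ)/def2-SVP and 47.3 kcal/mol at B3LYP-D3(BJ)/def2-TZVP, a move by -2.1 kcal/mol. In its class, 476 steps computed alike, the same change comes to -2.9 kcal/mol in the median and to between -3.5 kcal/mol and -2.3 kcal/mol in eight of ten: this step lies over the upper end of that span. What to allow for on a next step of this class computed alike: 0.6 kcal/mol around the barrier at B3LYP-D3(BJ)/def2-SVP with the class's median added, as in eight of ten or more of these steps. For this step the sum did not come within the allowance: 46.5 kcal/mol, 0.8 kcal/mol from its barrier at B3LYP-D3(BJ)/def2-TZVP. With the geometries unchanged, a better level, ωB97M-V/def2-TZVP, gives this step a barrier of 57.4 kcal/mol.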